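`C[C@@H:5]([OH:7])[C@@H:2](C)[C:8](=O)O`

A: On C5 sit a methyl group and the hydroxyl oxygen O7, and on its neighbour C2 sit a methyl group and the carboxyl carbon C8: `C[C@@H:5]([OH:7])[C@@H:2](C)[C:8](=O)O>>C/[CH:5]=[CH:2]/C.O=[C:8](O)[OH:7]`.

B: Which bonds must change to get from one side to the other?

A: C8-O7 forms, while C2-C8 breaks and C5-O7 breaks. C5-C2 rises to a double bond, so the two methyl-bearing carbons become the alkene. O7 ends up on C8, which then carries three oxygens. The reacting atoms C5, C2, C8 and O7 form a ring of four atoms at the transition state.

B: What would someone expect from the structures alone?

A: The forecaster reasoned that a ring of four atoms would be poorly aligned for orbital overlap. It concluded that the barrier would stay out of a comfortable range.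

B: And the sequence of events?

A: The forecaster reasoned that O7 should attack C8 first because its lone pair and the carbonyl antibonding orbital would be the best matched pair. It expected C8-O7 to form before C5-O7 had stretched much. The breaking of C2-C8 and C5-O7 should then come in a second phase on the way down. The forecaster concluded that the transition state would lie late.

B: Then on to the calculation. What conventions apply?

A: The level is B3LYP-D3(BJ)/def2-SVP in the gas phase and the energies are given in electronic energy, unless something else is named; a barrier is counted from the minimum at the reactant end of the path. Bond orders are Wiberg bond orders in the IAO basis.

B: Where do C8-O7, C2-C8 and C5-O7 stand at the first point we look at?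

A: At 2% of the stretch of the path in which the bonds change the electronic energy at B3LYP-D3(BJ)/def2-SVP in the gas phase is 24.8 kcal/mol above the minimum at the reactant end of the path, with C8-O7 at 2.05 Å (bond order 0.12), C2-C8 at 1.56 Å (0.91), C5-O7 at 1.51 Å (0.90).

B: Where does the transition state lie on that stretch?

A: The transition state comes at 53% of the stretch of the path in which the bonds change. The blind forecast that the transition state would be late does not hold: the three forming and breaking bonds have made 55% of their change in bond order at the transition state, on average: by that measure (under 40% early, over 60% late) it is central; where it lies on the way, in per cent of the stretch, is another measure.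

B: How far along is C2-C8 there?

A: At the transition state, C8-O7 is further along than C2-C8, and at the transition state, C2-C8 is less advanced than C5-O7.

B: How high is the barrier?

A: The calculation gives a barrier in electronic energy above the minimum at the reactant end of the path at ωB97M-V/def2-TZVP//B3LYP-D3(BJ)/def2-SVP in the gas phase that comes to 70.0 kcal/mol. Beside it stands a barrier in electronic energy above the minimum at the reactant end of the path at B3LYP-D3(BJ)/def2-SVP in the gas phase that comes to 68.7 kcal/mol. The blind forecast of 64.0 kcal/mol for the barrier in electronic energy above the minimum at the reactant end of the path at B3LYP-D3(BJ)/def2-SVP in the gas phase came out 4.7 kcal/mol too low.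

B: Do the bonds change together or one after the other?

A: C8-O7 is half changed at 44% of the stretch of the path in which the bonds change, and C5-O7 is half changed at 46% of that stretch. C2-C8 is half changed at 59% of that stretch. On the sequence, the blind forecast that C8-O7 would change before C5-O7 along the path does not hold: along the path C8-O7 and C5-O7 change together. For the shape of the path, the forecast that the path would run in two stages does not hold: along the path the bonds change in one stage.

B: What do C2-C8 and C5-O7 look like at the far end of the stretch?

A: At 100% of the stretch of the path in which the bonds change the electronic energy at B3LYP-D3(BJ)/def2-SVP in the gas phase is 34.5 kcal/mol above the minimum at the reactant end of the path, with C8-O7 at 1.39 Å (bond order 0.97), C2-C8 at 2.37 Å (0.06), C5-O7 at 2.37 Å (0.02). At 100% of that stretch the path is not yet at its end: the energy there lies 25.3 kcal/mol above the minimum at the product end of the path. The step has a reaction energy in electronic energy between the minima at the two ends of the path at B3LYP-D3(BJ)/def2-SVP in the gas phase that comes to 9.2 kcal/mol.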